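`COC(=O)[c:6]1nc[cH:1][n:3][n:4]1.CC(C)[C:8]#[CH:2]`

On the ring, C6 carries a methyl ester group and C1, across from it, carries a hydrogen atom, while the triple bond of the alkyne has an isopropyl group on C8 and a hydrogen atom on C2, in `COC(=O)[c:6]1nc[cH:1][n:3][n:4]1.CC(C)[C:8]#[CH:2]>>COC(=O)[c:6]1nc[cH:1][cH:2][c:8]1C(C)C.[N:3]#[N:4]`.

As drawn, from left to right, this step is a Diels-Alder reaction of a triazine or pyridazine with an alkyne in which dinitrogen leaves in the same kinetic step. From the saddle point the path followed at this level leads down to the aromatic ring and dinitrogen and passes the bicyclic adduct's geometry without stopping at a minimum.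

What surrounds the reacting atoms of the ring? The ring has six members, three of them nitrogen atoms. C6 stands between N4 and the third ring nitrogen, which carries no label. C1 stands between N3 and a ring carbon that bears hydrogen. N3 and N4 are bonded to each other, and they form the side of the ring that links C1 to C6.

Which bonds change between the labelled atoms? C6-C8 forms, and C1-C2 forms, which joins the two ends of the alkyne to the two opposite ring carbons. C6-N4 breaks, and N3-C1 breaks, which lets N3 and N4 leave the ring as dinitrogen.

What is new in the product? It has a new six-membered ring with a single nitrogen atom, and C8 and C2 are now members of that ring. The ester group on C6 and the isopropyl group on C8 stand on neighbouring ring carbons, and C1 and C2 each bear one hydrogen atom.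

The geometries come from B3LYP-D3(BJ)/def2-SVP; the barriers, electronic energies in the gas phase, count from the separated molecules. This step's barrier reads 26.4 kcal/mol at B3LYP/def2-SVP and 15.6 kcal/mol at B3LYP-D3(BJ)/def2-SVP, a move by -10.8 kcal/mol. In its class 296 steps are computed alike, median move -10.0 kcal/mol; eight of ten are found in the span from -11.9 kcal/mol to -8.5 kcal/mol: this step lies inside that span. The B3LYP-D3(BJ)/def2-SVP barrier of a next step computed alike is estimated from its B3LYP/def2-SVP barrier by adding the class's median, and 1.9 kcal/mol is the allowance: of the steps counted, eight of ten or more bear that out. If nothing is added, this step's barrier at B3LYP/def2-SVP is 10.8 kcal/mol off the one at B3LYP-D3(BJ)/def2-SVP; after the median is added the sum, 16.4 kcal/mol, stands 0.8 kcal/mol away, within the allowance. This step belongs to the 296 steps counted.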